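Two fluorinated aryl groups stand next to the reacting atoms in `Fc1c(F)c(F)c([C:1]#[N+:2][CH2-:4])c(F)c1F.Fc1cc(F)cc([C:8]#[N:5])c1>>Fc1cc(F)cc([C:8]2=[N:5][CH2:4][N:2]=[C:1]2c2c(F)c(F)c(F)c(F)c2F)c1`. The step drawn here, read from left to right, is a 1,3-dipolar cycloaddition of a nitrile ylide to a cyano group. In the ylide `[CH2-:4][N+:2]#[C:1]c1c(F)c(F)c(F)c(F)c1F`, C1 bears a pentafluorophenyl group, with fluorine on all five free ring carbons, and is drawn with a triple bond to N2. N2 carries the positive formal charge and links C1 to C4. C4 is a methylene end with two hydrogens and the negative formal charge. In the nitrile `[N:5]#[C:8]c1cc(F)cc(F)c1`, the cyano carbon C8 bears a phenyl ring with fluorine at both positions meta to it. N5, the cyano nitrogen, is a terminal atom with no substituent. Two bonds form: C1-C8 joins the two carbons that bear the aryl groups, and C4-N5 joins the methylene carbon to the cyano nitrogen. The product `Fc1cc(F)cc([C:8]2=[N:5][CH2:4][N:2]=[C:1]2c2c(F)c(F)c(F)c(F)c2F)c1` has a new five-membered ring, running C1, N2, C4, N5, C8; C4 now stands as a methylene between two nitrogens, with no formal charge left on it or on N2, and C1 and C8 each bear a double bond to a ring nitrogen, N2 and N5 respectively. Geometries from B3LYP-D3(BJ)/def2-SVP; on them electronic energies in the gas phase, barriers from the separated molecules. Between B3LYP/def2-SVP and B3LYP-D3(BJ)/def2-SVP this step's barrier moves by -12.6 kcal/mol: from 15.7 kcal/mol to 3.1 kcal/mol. For that change the class's median is -6.2 kcal/mol over 34 steps computed alike; eight of ten lie between -8.2 kcal/mol and -5.1 kcal/mol; this step lies under the lower end of that span. On a next step computed alike the B3LYP/def2-SVP barrier and the class's median together estimate the barrier that B3LYP-D3(BJ)/def2-SVP would give, allowance 2.0 kcal/mol: eight of ten or more of the counted steps lay inside. With no median added, this step's two barriers, 15.7 kcal/mol and 3.1 kcal/mol, are 12.6 kcal/mol apart; with the median added the sum reads 9.5 kcal/mol and misses by 6.4 kcal/mol: outside the allowance. This step belongs to the 34 steps counted.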